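On the left of `CC(=O)O/[CH:5]=[CH:7]/[C:8](C)=[CH2:4].O=[N+]([O-])[C:1]#[C:2]C(F)(F)F>>CC(=O)O[C@H:5]1[CH:7]=[C:8](C)[CH2:4][C:1]([N+](=O)[O-])=[C:2]1C(F)(F)F`, C5 bears an acetoxy group through its oxygen, C8 bears a methyl group and C4 is a methylene end, while the two alkyne carbons carry a nitro group on C1 and a trifluoromethyl group on C2. Two bonds form, C4-C1 and C5-C2, while C8-C7 rises to a double bond, C1-C2 drops from a triple to a double bond and both C4-C8 and C7-C5 drop to a single bond. The step drawn here, read from left to right, is a Diels-Alder reaction with an alkyne as the dienophile.

The forecaster reasoned that the oxygen on C5 and the methyl group on C8 would enrich the diene while the nitro and trifluoromethyl groups would activate the alkyne. It judged that a normal activated barrier should be lowered for that match. The forecaster expected a slight upward correction for the meeting of oxygen-bearing C5 with trifluoromethyl-bearing C2 and for the bending of the alkyne. For the overall energy change the forecaster argued that an alkyne should release more than an alkene, on the mistaken premise that two pi bonds of the triple bond would be traded for two sigma bonds, when in fact the triple bond gives up only one pi bond and the diene the other. It expected further relief from the electron-poor alkyne.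

For the energies, what follows is electronic energy at ωB97M-V/def2-TZVP on geometries from B3LYP-D3(BJ)/def2-SVP in the gas phase, with each barrier counted from the separated molecules, wherever nothing else is named. At the transition state the reacting atoms form a ring of six atoms. This saddle point stands at a 6.7 kcal/mol barrier above the separated molecules, in electronic energy at ωB97M-V/def2-TZVP//B3LYP-D3(BJ)/def2-SVP in the gas phase. The blind forecast of 14.0 kcal/mol for the barrier in electronic energy above the separated molecules at ωB97M-V/def2-TZVP//B3LYP-D3(BJ)/def2-SVP in the gas phase was 7.3 kcal/mol too high.

Zero-point energy is the vibrational energy that a molecule keeps at absolute zero. With this term included, the count comes to a 7.3 kcal/mol barrier above the separated molecules, in electronic energy with zero-point energy at ωB97M-V/def2-TZVP//B3LYP-D3(BJ)/def2-SVP in the gas phase. Enthalpy brings a 7.1 kcal/mol barrier above the separated molecules, in enthalpy at ωB97M-V/def2-TZVP//B3LYP-D3(BJ)/def2-SVP in the gas phase. Passing to free energy, the count stands at a 20.8 kcal/mol barrier above the separated molecules, in free energy (harmonic, 1 atm) at ωB97M-V/def2-TZVP//B3LYP-D3(BJ)/def2-SVP in the gas phase. Treating the low modes after Grimme gives a 21.7 kcal/mol barrier above the separated molecules, in free energy (low modes after Grimme, 1 atm) at ωB97M-V/def2-TZVP//B3LYP-D3(BJ)/def2-SVP in the gas phase. A change of standard state leads to an 18.9 kcal/mol barrier above the separated molecules, in free energy (harmonic, 1 M) at ωB97M-V/def2-TZVP//B3LYP-D3(BJ)/def2-SVP in the gas phase, and with the low modes treated the same way to a 19.9 kcal/mol barrier above the separated molecules, in free energy (low modes after Grimme, 1 M) at ωB97M-V/def2-TZVP//B3LYP-D3(BJ)/def2-SVP in the gas phase.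

A second count places the saddle point at an 11.1 kcal/mol barrier above the complex of the two partners, in electronic energy at ωB97M-V/def2-TZVP//B3LYP-D3(BJ)/def2-SVP in the gas phase. The free-energy counterparts are a 12.8 kcal/mol barrier above the complex of the two partners, in free energy (harmonic, 1 M) at ωB97M-V/def2-TZVP//B3LYP-D3(BJ)/def2-SVP in the gas phase and a 12.3 kcal/mol barrier above the complex of the two partners, in free energy (low modes after Grimme, 1 M) at ωB97M-V/def2-TZVP//B3LYP-D3(BJ)/def2-SVP in the gas phase. One further figure concerns the gap between the two starting points. Counted from the complex of the two partners the barrier in electronic energy at B3LYP-D3(BJ)/def2-SVP in the gas phase is 7.1 kcal/mol higher than counted from the separated molecules. The depth of the complex is no sharp number here: in a double-zeta basis close partners borrow each other's basis functions, and that lowers both the complex and the transition state by a few kcal/mol against the separated molecules.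

The path closes with a -81.0 kcal/mol reaction energy between the minima at the two ends of the path, in electronic energy at ωB97M-V/def2-TZVP//B3LYP-D3(BJ)/def2-SVP in the gas phase. Its counterpart is a -78.0 kcal/mol reaction energy between the minima at the two ends of the path, in electronic energy at B3LYP-D3(BJ)/def2-SVP in the gas phase. The overall balance stands at a -85.4 kcal/mol reaction energy between the separate, relaxed molecules of the two sides, in electronic energy at ωB97M-V/def2-TZVP//B3LYP-D3(BJ)/def2-SVP in the gas phase. The blind forecast of -46.0 kcal/mol for the reaction energy in electronic energy between the separate, relaxed molecules of the two sides at ωB97M-V/def2-TZVP//B3LYP-D3(BJ)/def2-SVP in the gas phase was 39.4 kcal/mol too high.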